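Structures first, and the step as drawn: `[N-:2]=[N+:8]=[O:5].C[C:7]#[C:3]c1ccco1>>C[c:7]1[n:2][n:8][o:5][c:3]1-c1ccco1`. I take the alkyne side. C7 carries a methyl group. C3 carries a furan ring, attached through the ring carbon next to the ring oxygen. That furan ring holds five atoms, one of them oxygen. C3 and C7 share a triple bond. Now the other partner, nitrous oxide. It is a chain of three atoms. N2 sits at one end with a formal negative charge. N8 stands in the middle with a formal positive charge. O5 sits at the other end.

I compare the two sides of the arrow. The two alkyne carbons carry different groups, and the two ends of the chain are different atoms. The drawing fixes one pairing of ends. O5 ends up on C3, the carbon with the furan ring. N2 ends up on C7, the carbon with the methyl group. So O5-C3 forms and N2-C7 forms. A five-membered ring of N2, N8, O5, C3 and C7 closes. The methyl group and the furan ring stay on it as substituents. I commit to that bookkeeping.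

The step drawn here, read from left to right, is a 1,3-dipolar cycloaddition of nitrous oxide to an alkyne.

The path has a single stage. I fix my terms for the bonds now. The bond orders are of Wiberg's kind, in the IAO basis. I have two new bonds to watch. Do they change together or one after the other? Along the path N2-C7 changes before O5-C3. Where does each of them reach its midpoint? N2-C7 is half changed at 42% of the stretch of the path in which the bonds change, and O5-C3 is half changed at 63% of that stretch.

Next, the saddle point. Where does the transition state lie? The transition state lies at 29% of that stretch. How far have the bond changes come there? Judged by how far the bond changes have come at the transition state, 26% on average (under 40% early, over 60% late), the transition state is early; the per cent of the stretch says where it lies on the way, which is another measure.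

I need a scale for the heights now. Unless something else is named, an energy here is an electronic energy at B3LYP-D3(BJ)/def2-SVP in the gas phase and a barrier is counted from the complex of the two partners. I look at the atoms of the two new bonds, O5 with C3 and N2 with C7. 29% of the way along the stretch of the path in which the bonds change, the electronic energy at B3LYP-D3(BJ)/def2-SVP in the gas phase lies 28.7 kcal/mol above the complex of the two partners; O5-C3 measures 2.26 Å (bond order 0.22), N2-C7 measures 1.97 Å (0.41). The climb comes out as a barrier that comes to 28.7 kcal/mol above the complex of the two partners, in electronic energy at B3LYP-D3(BJ)/def2-SVP in the gas phase. Beside it stands a barrier that comes to 33.3 kcal/mol above the complex of the two partners, in electronic energy at ωB97M-V/def2-TZVP//B3LYP-D3(BJ)/def2-SVP in the gas phase.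

I go on to N2-C7 and O5-C3 again. 74% of the way along the stretch of the path in which the bonds change, the electronic energy at B3LYP-D3(BJ)/def2-SVP in the gas phase lies 2.1 kcal/mol below the complex of the two partners; O5-C3 measures 1.78 Å (bond order 0.74), N2-C7 measures 1.45 Å (1.08). The path goes on beyond the point at 74% of that stretch: the energy there is still 36.6 kcal/mol above the minimum at the product end of the path. The calculation gives a reaction energy of -38.7 kcal/mol between the minima at the two ends of the path, in electronic energy at B3LYP-D3(BJ)/def2-SVP in the gas phase.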